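`N#[C:7][CH2:3]/[C:5](O)=[N:9]/N`

Notes on one reactant with two channels. The reactant is `N/N=C(\O)[CH2:3][C:7]#[N:1]`, with the cyano nitrogen labelled N1. C3 is a methylene carbon with two heavy neighbours. One is C7, the carbon of the cyano group. The other is C5, which bears a hydroxyl group and a double bond to a nitrogen. The labels of channel 2 call that nitrogen N9, and they draw the same reactant as `N#[C:7][CH2:3]/[C:5](O)=[N:9]/N`. N9 carries an amino group. The atoms worth watching are therefore the cyano carbon, the cyano nitrogen, the methylene carbon and the imine-type nitrogen N9.

Channel 1 as drawn: `N/N=C(\O)[CH2:3][C:7]#[N:1]>>N/N=C(\O)[CH2:3][N+:1]#[C-:7]`. C3-C7 breaks and C3-N1 forms. In the product C3 carries an isocyano group, drawn with a positive charge on N1 and a negative charge on C7. C3 keeps its two hydrogens, and the drawing of C5, N9, the hydroxyl group and the amino group is unchanged.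

Channel 2 as drawn: `N#[C:7][CH2:3]/[C:5](O)=[N:9]/N>>N#[C:7][N:9](N)[C:5](O)=[CH2:3]`. C3-C7 breaks here too, but the new bond is N9-C7. The cyano group sits on N9 in the product, beside the amino group. C3-C5 rises to a double bond and C5-N9 drops to a single bond. In the product C3 is a terminal methylene and the hydroxyl group stays on C5. The reacting atoms C3, C5, N9 and C7 form a ring of four atoms at the transition state of channel 2.

That is the fork: both channels lose the same bond, and they differ in which nitrogen picks up a new bond and in whether the rest of the skeleton is redrawn. For reading the saddle points, one convention: the bond orders are of Wiberg's kind, in the IAO basis, at B3LYP-D3(BJ)/def2-SVP on the data set's geometries. Open questions for each channel: how long are the changing bonds at the saddle point, how far have they come, and how high is the barrier?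

Take channel 1, where both changing bonds sit on C3. Its saddle point has C3-N1 at 1.85 Å and C3-C7 at 1.83 Å at the transition state of channel 1. On the share of change, the two forming and breaking bonds have made 49% of their change in bond order on average. This saddle point also carries a synchronicity of 0.92 at the transition state of channel 1.

Now channel 2, where N9-C7 and C3-C7 share C7. The optimised structure of its saddle point has N9-C7 at 1.49 Å and C3-C7 at 1.92 Å at the transition state of channel 2. On the share of change, the two forming and breaking bonds have made 62% of their change in bond order on average. This saddle point also carries a synchronicity of 0.84 at the transition state of channel 2.

Now the energies: barriers are counted from the reactant as the data set optimised it on its own; unless something else is named they are given in electronic energy, in the gas phase, at B3LYP-D3/TZVP. The energies are the RGD1 data set's own, at B3LYP-D3/TZVP; the set assigned each saddle point to its reaction with a trained classifier and reports no path followed from any of them at a DFT level; bond orders and charges are ours, at B3LYP-D3(BJ)/def2-SVP on the data set's geometries. How high is each barrier? In the calculation, from channel 1 to channel 2 the barrier in electronic energy at B3LYP-D3/TZVP in the gas phase (above the reactant as the data set optimised it on its own) goes up by 3.8 kcal/mol, from 61.7 kcal/mol to 65.5 kcal/mol. Channel 1 has the lower barrier of the two channels told here.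

Each product is drawn as a single molecule, an isomer of the reactant. Set side by side, the reaction energy in electronic energy at B3LYP-D3/TZVP in the gas phase (between the molecules of the two sides, each as the data set optimised it on its own) on channel 1, 21.6 kcal/mol, and that on channel 2, 22.3 kcal/mol, are about the same.

Back to the saddle points, one question at a time. How far have the changing bonds come in each? The mean share of their change in bond order that the two forming and breaking bonds have made at the transition state of channel 2, 62%, is larger than that at the transition state of channel 1, 49%. How evenly is the change shared between them? The synchronicity at the transition state of channel 2, 0.84, is smaller than that at the transition state of channel 1, 0.92. Where does each saddle point stand between its reactant and its product? The transition state of channel 1 is central, and the transition state of channel 2 is late.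

C3-C7 is the bond that breaks in both channels, and its length can be set beside itself. C3-C7 at the transition state of channel 1, 1.83 Å, is shorter than that bond at the transition state of channel 2, 1.92 Å. Does the C3-C7 distance at the transition state go along with the barrier in this pair?

In this pair the lower barrier in electronic energy at B3LYP-D3/TZVP in the gas phase goes with the shorter C3-C7 distance at the transition state.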